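I start with the drawing: `c1csc([C:9]#[N+:7][O-:2])c1.CS(=O)(=O)/[CH:8]=[CH:5]/C>>CS(=O)(=O)[C@@H:8]1[C:9](c2cccs2)=[N:7][O:2][C@H:5]1C`. C9 carries a thiophene ring and stands in a triple bond to N7. N7 holds a formal positive charge, and O2, bonded to it, holds a formal negative charge. In the other molecule, C8 and C5 share a double bond. C8 bears the methylsulfonyl group, C5 bears a methyl group, and each of the two keeps one hydrogen. Two bonds form: C9-C8 and O2-C5. C8-C5 drops to a single bond, and C9-N7 drops to a double bond. The drawn product holds a ring of five atoms: C9, N7, O2, C5 and C8. The step drawn here, read from left to right, is a 1,3-dipolar cycloaddition of a nitrile oxide to an alkene.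

How high is the barrier of this step? I have to settle what I count from. Do I start at the separated molecules or at the complex they form? And what becomes of the number when the same structures go to another level?

I fix the convention now: here the level is ωB97M-V/def2-TZVP//B3LYP-D3(BJ)/def2-SVP in the gas phase, energies are told in electronic energy and a barrier is measured from the separated molecules, save where something else is named. On that count the step has a 9.7 kcal/mol barrier at ωB97M-V/def2-TZVP//B3LYP-D3(BJ)/def2-SVP in the gas phase, in electronic energy, above the separated molecules. That is one zero. The two molecules also meet in a complex, a minimum at the reactant end of the path, and I take it as my second zero. The second count gives an 18.1 kcal/mol barrier at ωB97M-V/def2-TZVP//B3LYP-D3(BJ)/def2-SVP in the gas phase, in electronic energy, above the complex of the two partners.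

How far apart do the two zeros lie at the level of the geometry? Counted from the complex of the two partners the barrier in electronic energy at B3LYP-D3(BJ)/def2-SVP in the gas phase is 13.0 kcal/mol higher than counted from the separated molecules. The depth of the complex is no sharp number here: in a double-zeta basis close partners borrow each other's basis functions, and that lowers both the complex and the transition state by a few kcal/mol against the separated molecules.

Now I leave the zero alone and turn to the level. I line the values up: keeping the structures of the saddle point and of the minima on both sides as B3LYP-D3(BJ)/def2-SVP gave them, the barrier in electronic energy above the separated molecules in the gas phase is 3.4 kcal/mol at B3LYP-D3(BJ)/def2-SVP, 8.8 kcal/mol at B3LYP-D3(BJ)/def2-TZVP, 4.3 kcal/mol at PBE0-D3(BJ)/def2-SVP, 8.5 kcal/mol at ωB97X-D/def2-SVP and 9.7 kcal/mol at ωB97M-V/def2-TZVP. What does each move away from the geometry's own level do? I take the basis set alone. Here going from B3LYP-D3(BJ)/def2-SVP to B3LYP-D3(BJ)/def2-TZVP//B3LYP-D3(BJ)/def2-SVP, in electronic energy in the gas phase, raises the barrier, counted from the separated molecules, by 5.4 kcal/mol. Then I take one functional on the same basis set. Here going from B3LYP-D3(BJ)/def2-SVP to PBE0-D3(BJ)/def2-SVP//B3LYP-D3(BJ)/def2-SVP, in electronic energy in the gas phase, moves the barrier, counted from the separated molecules, by 0.9 kcal/mol: the two values count as about the same. I take the other one next. Here going from B3LYP-D3(BJ)/def2-SVP to ωB97X-D/def2-SVP//B3LYP-D3(BJ)/def2-SVP, in electronic energy in the gas phase, raises the barrier, counted from the separated molecules, by 5.1 kcal/mol.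

Where does the step lead? The step has a reaction energy of -31.8 kcal/mol at B3LYP-D3(BJ)/def2-SVP in the gas phase, in electronic energy, between the minima at the two ends of the path. It also has a reaction energy of -39.5 kcal/mol at ωB97M-V/def2-TZVP//B3LYP-D3(BJ)/def2-SVP in the gas phase, in electronic energy, between the minima at the two ends of the path.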